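The forecaster could read atoms, bonds and formal charges off the drawing, and it knew which bonds change and which level was asked for; it saw no energy, no length and no bond order of the calculation. The drawing it had was this: `C/[C:9](CC#N)=[S+:6]\[O-:8].COC(=O)[CH:4]=[CH2:1]>>COC(=O)[C@H:4]1[O:8][S:6][C@:9](C)(CC#N)[CH2:1]1`

The step drawn here, read from left to right, is a 1,3-dipolar cycloaddition of a sulfine (a thiocarbonyl oxide) to an alkene.

Partner A is `C/[C:9](CC#N)=[S+:6]\[O-:8]`, which bears S6, O8 and C9, and partner B is `[CH2:1]=[CH:4]C(=O)OC`, which bears C1 and C4. On the drawing, C9 carries a methyl group and a cyanomethyl group and is double-bonded to S6. S6 carries O8, with the formal plus on sulfur and the formal minus on oxygen. In the other molecule, C4 carries the ester group and C1 is the methylene end of the double bond. Two bonds form, C9-C1 and O8-C4, so a five-membered ring closes from O8, S6, C9, C1 and C4. C9-S6 drops to a single bond, and so does C1-C4.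

From these structures the forecaster reasoned that C1 would be the electrophilic end of the conjugated ester. It thought C9 would be the more nucleophilic end of the dipole. The forecaster expected the two new bonds to form out of step, with C9-C1 well along at the transition state and O8-C4 still long. It reasoned that oxygen would be the less nucleophilic end and that C4, with its ester, would sooner develop negative character than accept oxygen early. For the barrier, the forecaster pictured an electronic climb for a dipole meeting an alkene activated by one ester group. It expected the loss of translational and rotational freedom to add to that climb when two molecules come together. The ring would be only partly organised at the top. The forecaster concluded that one bond well formed and the other still long should put the transition state near the middle of the path.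

Now the computed saddle point. It has a single imaginary frequency of 393i cm-1, and the path runs in one stage. Of the stretching of the two forming bonds in the imaginary mode, C9-C1 makes up 64%.

At the carbon end, the optimised structure has C9-C1 measuring 2.14 Å at the transition state, and the forecast of 2.20 Å for C9-C1 is 0.06 Å longer than the calculated value and counts as a hit. At the oxygen end, the same structure has O8-C4 measuring 2.25 Å. The forecast of 2.55 Å for O8-C4 is 0.30 Å longer than the calculated value. The closed ring has C9-C1 measuring 1.55 Å at the product end of the path and O8-C4 measuring 1.43 Å.

Next, the energy of reaching that geometry. The level is ωB97M-V/def2-TZVP//B3LYP-D3(BJ)/def2-SVP in the gas phase and the energies are given in free energy (low modes after Grimme, 1 atm), unless something else is named; a barrier is counted from the separated molecules. The transition state computed for this step is the exo one. The two molecules have to be bent into their shapes at the saddle point, and that bending has a price. The electronic distortion energy of partner A at B3LYP-D3(BJ)/def2-SVP in the gas phase, 19.7 kcal/mol, is larger than that of partner B, 7.3 kcal/mol. Against that stands an electronic interaction energy of -17.0 kcal/mol between the two distorted partners at the transition state at B3LYP-D3(BJ)/def2-SVP in the gas phase. The first barrier to note is a 10.1 kcal/mol barrier in electronic energy above the separated molecules at B3LYP-D3(BJ)/def2-SVP in the gas phase. The climb that a chemist plans around comes out as a 36.9 kcal/mol barrier in free energy (low modes after Grimme, 1 atm) above the separated molecules at ωB97M-V/def2-TZVP//B3LYP-D3(BJ)/def2-SVP in the gas phase. The blind forecast of 24.0 kcal/mol for the barrier in free energy (low modes after Grimme, 1 atm) above the separated molecules at ωB97M-V/def2-TZVP//B3LYP-D3(BJ)/def2-SVP in the gas phase lies 12.9 kcal/mol under the calculated value. Across the whole step, the calculation gives a reaction energy of -11.7 kcal/mol in free energy (low modes after Grimme, 1 atm) between the separate, relaxed molecules of the two sides at ωB97M-V/def2-TZVP//B3LYP-D3(BJ)/def2-SVP in the gas phase.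

Which pair of frontier orbitals stands closer in energy? The gap from the HOMO of partner A to the LUMO of partner B at B3LYP-D3(BJ)/def2-SVP, 5.7 eV, is larger than the gap from the HOMO of partner B to the LUMO of partner A at B3LYP-D3(BJ)/def2-SVP, 5.2 eV. The bond orders are of Wiberg's kind, in the IAO basis and the charges are IAO charges, at B3LYP-D3(BJ)/def2-SVP. How much charge has crossed between the two molecules at the top? Partner A has taken up 0.03 e of charge at the transition state, and partner B has given up 0.03 e of charge at the transition state.

The bonding itself comes at the end. The two new bonds show a bond order of 0.43 for C9-C1 at the transition state and a bond order of 0.28 for O8-C4. The other three changing bonds stand at a bond order of 1.23 for C9-S6, a bond order of 1.48 for C1-C4 and a bond order of 1.18 for S6-O8. C9-C1 has covered 44% of the way to its product bond order, and O8-C4 has covered 30% of the way to its product bond order. The two forming bonds have made 37% of their change in bond order on average. The blind forecast that the transition state would be central does not hold: the transition state is early.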